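Here is what the forecaster saw: `O=C(c1ccc(cc1)/C=C/c1ccc2c(c1)no[n+]2[O-:8])[O-].C(NC)(=O)[CH2:5][Cl:9]>>C(=C\c1ccc(C(=O)[O-])cc1)/c1ccc2[n+]([O:8][CH2:5]C(NC)=O)onc2c1.[Cl-:9]`. The forecaster reasoned that O8 would attack C5 from the back side and chloride would leave along a collinear axis. In kind, the step is a displacement of halide from an alkyl halide by an anion. What has to be known about the attacking atom? The forecaster judged O8 a poor nucleophile. It reasoned that the formal negative charge on O8 was only nominal because the ring system delocalised it. And the carboxylate at the other end of the substrate? The forecaster thought that it lay too distant across the bridge to push more than weakly. What happens to the charges between the two sides? The forecaster pictured positive charge developing on the heterocycle and negative charge on chloride. Separated charges of this kind should make the step costly, and the product side should lie strongly uphill. Joining two molecules should add a penalty to the free energy too. The forecaster inferred a figure for the barrier from these reasons. And what of the bonds that change? A strongly uphill step should have a late, product-like transition state. The forecaster expected C5-Cl9 to be greatly stretched and chloride to carry much of the negative charge. It expected O8-C5 to be fairly advanced but longer than a finished carbon-oxygen bond.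

Each of these claims needs its number. Behind both energies and geometries stands OrbMol v2, which is a neural network potential. Barriers count from the isolated molecules, as gas-phase free energy (Grimme's treatment of low modes, 298 K, 1 atm), except where stated. How far apart do the two sides lie? They come out with an 88.3 kcal/mol reaction energy, between the separated, relaxed molecules of both sides. What is the barrier? The climb comes out as a barrier of 46.0 kcal/mol. The blind guess of 40.0 kcal/mol for the barrier turned out 6.0 kcal/mol too low. One initial conformer lies behind the barrier.

What does the transition state look like? GFN2-xTB provided both the charges and the Wiberg bond orders. Its structure carries a bond order of 0.55 for O8-C5 in the transition structure and a bond order of 0.27 for C5-Cl9. The substrate has given up charge at the saddle point, and the chloroacetamide has taken up charge at the saddle point. Now the lengths, one bond at a time. The chloroacetamide has C5-Cl9 at 1.79 Å in the path's first minimum. The saddle point has C5-Cl9 measuring 2.47 Å in the transition structure; the forecast of 2.40 Å for C5-Cl9 was 0.07 Å too short. What of the bond that forms? The product has O8-C5 at 1.47 Å at the end of the path. At the saddle point the optimised structure shows O8-C5 at 1.77 Å in the transition state, and the forecast of 1.90 Å for O8-C5 was 0.13 Å too long. The potential approximates ωB97M-V in def2-TZVPD.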